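The hydrogen member: `C[C:5](C)=[O+:3][O-:4].C[OH:1]>>C[C:5](C)([O:3][OH:4])[O:1]C`. The methoxycarbonyl member: `COC(=O)C[C:5](CC(=O)OC)=[O+:3][O-:4].C[OH:1]>>COC(=O)C[C:5](CC(=O)OC)([O:3][OH:4])[O:1]C`.

The two reactions shown share their class: either one, taken from left to right as drawn, is an addition of the O-H bond of a single water or alcohol molecule across a carbonyl oxide, computed in the gas phase.

Both members have the same alcohol on the left-hand side: methanol, in which O1 carries H1. Its partner on that side is in both a carbonyl oxide, in which C5 is doubly bonded to O3, O3 is singly bonded to O4, the formal positive charge stands on O3 and the formal negative charge on O4. Each right-hand side is one molecule, and the changes between the two sides are the same in both members. Two new bonds are present there, C5-O1 and O4-H1, and O1-H1 is lost. C5-O3 drops to a single bond, and the formal charges on O3 and O4 are gone. C5 in the product bears a methoxy group through O1 and a hydroperoxy group through O3, O4 and H1. The one change of group lies in the substituents of C5. In the hydrogen member, C5 carries two methyl groups. In the methoxycarbonyl member, one hydrogen of each of these methyl groups is replaced by a methoxycarbonyl group, which leaves two methylene carbons on C5, each bearing one such group. The changed position is the same on both sides of each reaction: it is on a carbon next to C5, an atom whose bonds change, and the group itself stands on none of the atoms C5, O1, O3, O4 and H1.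

Reactants and products keep the structures optimised at B3LYP-D3(BJ)/def2-SVP, where their harmonic frequencies are computed as well; a reaction energy is, for both members, the difference between the separate, relaxed molecules of the two sides, left-hand side subtracted from right-hand side; lower means more negative or less positive, and a lower member is named only where the two differ by more than 1.0 kcal/mol; the reaction energies compared come from the single level B3LYP-D3(BJ)/def2-SVP, for the gas phase; in the free energies the temperature is 298.15 K and each molecule is an ideal gas at 1 atm; a product that is one molecule has less free motion than the two reactants had, and only the free energy counts that loss of entropy. For the reaction energy in electronic energy the calculation returns -43.7 kcal/mol for the hydrogen member and -49.5 kcal/mol for the methoxycarbonyl member: the methoxycarbonyl member is lower in reaction energy by 5.8 kcal/mol. In free energy, -28.1 kcal/mol is computed as the reaction energy of the hydrogen member, -32.3 kcal/mol as that of the methoxycarbonyl member; the methoxycarbonyl member's reaction energy is the lower of the two, by 4.2 kcal/mol. The difference, the methoxycarbonyl member's reaction energy less the hydrogen member's, is itself a reaction energy: that of a formal exchange, the methoxycarbonyl member's reaction run forwards and the hydrogen member's run backwards. From electronic energy to free energy, +15.6 kcal/mol is the shift of the hydrogen member's reaction energy and +17.2 kcal/mol that of the methoxycarbonyl member's; the difference between the two changes by 1.6 kcal/mol, from -5.8 kcal/mol to -4.2 kcal/mol. The count for this class covers 132 pairs built from 95 reactions: signs aside, the median is 15.4 kcal/mol for a reaction energy's shift and 0.7 kcal/mol for a difference's change, and 1.6 kcal/mol bounds the change in eight pairs out of ten; of 87 pairs with a lower member in electronic energy, that member is still the lower in free energy in 79, the other one in 1, and the call is too close in 7; this pair is part of that count. In the case of one more pair from this class, take the difference as it stands in electronic energy and use that value in free energy: eight pairs out of ten stay within 1.6 kcal/mol; in 79 of the 87 ranked pairs the lower member stays the same; the 0.7 kcal/mol of a difference compares with 15.4 kcal/mol for a reaction energy on its own: at least double; the accuracy of the harmonic treatment is not what these counts test. The rule, applied to this pair, misses by 1.6 kcal/mol, within the 1.6 kcal/mol allowed; in electronic energy as in free energy, the lower reaction energy belongs to the methoxycarbonyl member.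

How often such an estimate holds was counted on some computed cases of the class; for further cases it may hold less often.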